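If the 2-fluorophenyl group on the alkyne is swapped for the methoxymethyl group, what happens to the addition of the sulfur partner?

Let us start with the drawings, since everything we can ask comes from them. The 2-fluorophenyl member is `Fc1ccccc1C[C:9]#[CH:7].C[S:6][OH:8]>>C[S@:6]([C:9](Cc1ccccc1F)=[CH2:7])=[O:8]`, and the methoxymethyl member is `COCC[C:9]#[CH:7].C[S:6][OH:8]>>COCC[C:9](=[CH2:7])[S@:6](C)=[O:8]`. In both, the partner is `C[S:6][OH:8]`. Look at what the atom labels do. Two bonds form, C9-S6 and C7-H8, and one breaks, O8-H8. H8 thus moves from O8 to C7, while O8 stays on S6 and ends up doubly bonded to it. C7 is the alkyne end that already carries a hydrogen, and C9 is the inner alkyne carbon. As drawn, C7-C9 goes from a triple bond to a double bond.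

Now find the group that was changed. In each alkyne, C9 carries a methylene group, and the varied group hangs on that methylene. The methylene itself is the same in both members, and it sits next to a reacting atom. The varied group is further off: it touches no atom that gains or loses a bond, only an atom next to one.

That leaves two questions. Does a change at this distance reach the barrier? And does anything differ in the bonds at the transition state?

For the energies, unless something else is named, barriers are counted from the complex of the two partners and given in electronic energy, in the gas phase, at ωB97M-V/def2-TZVP//B3LYP-D3(BJ)/def2-SVP. In the calculation, going from the 2-fluorophenyl member to the methoxymethyl member raises the barrier in electronic energy above the complex of the two partners at ωB97M-V/def2-TZVP//B3LYP-D3(BJ)/def2-SVP in the gas phase by 1.6 kcal/mol, from 18.9 kcal/mol to 20.5 kcal/mol.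

Now to each transition state, and for that we need a yardstick: by bond order is meant the Wiberg bond order in the IAO basis, by charge the IAO charge, at B3LYP-D3(BJ)/def2-SVP. The varied group hangs on the carbon next to C9. The bond to ask about is C9-S6, then the two bonds of the moving hydrogen, O8-H8 and C7-H8, and then the charges on the five reacting atoms. Set side by side, the two members are about the same in the share of its change in bond order that C7-H8 has made, the share of its change in bond order that C9-S6 has made, the share of its change in bond order that O8-H8 has made, the charge on C7, the charge on C9, the charge on S6, the charge on O8 and the charge on H8, all at the transition state.

Where does H8 stand between its old partner and its new one in each member? The optimised structures answer this: at the transition state of the 2-fluorophenyl member, O8-H8 and C7-H8 are about equally far along, and at the transition state of the methoxymethyl member, O8-H8 and C7-H8 are about equally far along.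

Where does each step end? Comparing the two ends of the paths, the reaction energy in electronic energy between the minima at the two ends of the path at ωB97M-V/def2-TZVP//B3LYP-D3(BJ)/def2-SVP in the gas phase for the 2-fluorophenyl member, -25.5 kcal/mol, is lower than that for the methoxymethyl member, -22.5 kcal/mol.

The method behind the geometries has its own pair of barriers to place beside these: a barrier of 16.1 kcal/mol in electronic energy above the complex of the two partners at B3LYP-D3(BJ)/def2-SVP in the gas phase for the 2-fluorophenyl member, and a barrier of 18.0 kcal/mol in electronic energy above the complex of the two partners at B3LYP-D3(BJ)/def2-SVP in the gas phase for the methoxymethyl member.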